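Start with what sits on and next to the reacting atoms in the reaction as drawn, `CN(C)C(=O)[C@@H]1C[C@H:6]2[CH:5]=[N:1][C@:2]1(C)[N:8]=[N:7]2>>CN(C)C(=O)[C@@H]1C[CH:6]=[CH:5][N:1]=[C:2]1C.[N:7]#[N:8]`: C2 carries a methyl group and is bonded to the ring carbon that bears the dimethylamide group, while C6 carries one hydrogen and is bonded to a methylene carbon. As drawn, from left to right, this step is a retro-Diels-Alder loss of dinitrogen from the bicyclic adduct of an azine and an alkene. How is the reactant `CN(C)C(=O)[C@@H]1C[C@H:6]2[CH:5]=[N:1][C@:2]1(C)[N:8]=[N:7]2` built? C2 and C6 are its bridgeheads, and three two-atom bridges join them: N8 and N7, drawn with a double bond between them; N1 and C5, also drawn with a double bond; and the saturated pair of the methylene carbon and the amide-bearing carbon. Which bonds are cut? Two: C2-N8 breaks and N7-C6 breaks. N8-N7 rises to a triple bond, and that pair of atoms leaves as dinitrogen, `N#N`. What is new in the six-membered ring of `C[C:2]1=[N:1][CH:5]=[CH:6]C[C@H]1C(=O)N(C)C`? C5-N1 drops to a single bond, C2-N1 rises to a double bond, and C6-C5 rises to a double bond. C2 now bears its methyl group on an imine carbon, and C6 bears its hydrogen on an alkene carbon.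

The geometries come from B3LYP-D3(BJ)/def2-SVP; the barriers, electronic energies in the gas phase, count from the reactant at its lowest located minimum. From B3LYP-D3(BJ)/def2-SVP to B3LYP-D3(BJ)/def2-TZVP this step's barrier goes from 6.8 kcal/mol to 5.5 kcal/mol: by -1.3 kcal/mol. That move has a median of -1.3 kcal/mol in its class (376 steps computed alike) and runs from -1.5 kcal/mol to -1.1 kcal/mol in eight of ten: this step lies inside that span. For a next step computed alike expect the barrier at B3LYP-D3(BJ)/def2-TZVP within 0.2 kcal/mol of its barrier at B3LYP-D3(BJ)/def2-SVP plus the class's median: the sum lay that near in eight of ten or more of the steps counted. Taken as it is, this step's barrier at B3LYP-D3(BJ)/def2-SVP misses the one at B3LYP-D3(BJ)/def2-TZVP by 1.3 kcal/mol; the class's median added gives a sum of 5.5 kcal/mol, 0.0 kcal/mol away: within the allowance. The 376 steps counted include this step.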